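The bonds to make in `CC(=O)[C:8]#[N+:9][O-:3].CO[C@@H](C)[CH:6]=[O:7]>>CO[C@@H](C)[C@H:6]1[O:3][N:9]=[C:8](C(C)=O)[O:7]1` are C8-O7 and O3-C6, and no bond has to be broken: every atom pair joined on the left stays joined on the right. As drawn, from left to right, this step is a 1,3-dipolar cycloaddition of a nitrile oxide to a carbonyl group.

The nitrile oxide `CC(=O)[C:8]#[N+:9][O-:3]` contains a chain of three atoms, C8, N9 and O3. C8 is joined by a triple bond to N9, which carries a formal positive charge, and O3, at the other end of the chain, carries a formal negative charge. The substituent on C8 is an acetyl group, a ketone carbonyl with a methyl group, and this carbonyl takes no part in the bond changes as drawn. The partner `CO[C@@H](C)[CH:6]=[O:7]` is an aldehyde. Its carbonyl carbon C6 bears one hydrogen, is double-bonded to O7, and is attached to a stereocentre that holds a methoxy group, a methyl group and a hydrogen. That stereocentre stands outside the reacting atoms, and its drawn configuration is the same on both sides of the arrow.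

Each end of the chain joins one atom of the aldehyde carbonyl group: C8 joins the oxygen O7, and O3 joins the carbon C6. C8-N9, a triple bond on the left, is drawn as a double bond on the right. O7-C6 drops to a single bond. O3 remains attached to N9, and the drawn product carries no formal charges. The product `CO[C@@H](C)[C@H:6]1[O:3][N:9]=[C:8](C(C)=O)[O:7]1` contains a new ring of five atoms: two oxygens, one nitrogen and two carbons. C8 now bears O7, N9 and the acetyl group; C6 bears O3, O7, its hydrogen and the side chain, and is drawn as a new stereocentre.

Gas phase, electronic energies, barriers from the separated molecules; the geometries come from B3LYP-D3(BJ)/def2-SVP. 7.9 kcal/mol at B3LYP-D3(BJ)/def2-SVP, 10.4 kcal/mol at ωB97M-V/def2-TZVP: this step's barrier moves by +2.5 kcal/mol between the two. Of its class 47 steps are computed alike: for them that move has a median of +2.2 kcal/mol, and eight of ten lie between +1.5 kcal/mol and +3.0 kcal/mol: this step lies inside that span. A next step of this class computed alike: its barrier at B3LYP-D3(BJ)/def2-SVP plus the class's median, give or take 0.8 kcal/mol, is what to expect at ωB97M-V/def2-TZVP: it held in eight of ten or more of these steps. For this step the sum is 10.1 kcal/mol and the barrier at ωB97M-V/def2-TZVP 10.4 kcal/mol: 0.3 kcal/mol apart, within the allowance; without the median added the miss is 2.5 kcal/mol; this step is one of the 47 steps counted.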